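Start with what the drawing itself shows: `COC[C:5]1([N+:7](=[O:4])[O-:6])CCCC[CH2:1]1>>COC[C:5]1=[CH:1]CCCC1.[N:7](=[O:4])[OH:6]`. The reactant holds a six-membered carbon ring. Ring atom C5 carries two groups, a methoxymethyl group and a nitro group. The nitro group is bound through N7, which bears a positive formal charge, with O4 drawn double and O6 drawn with a negative formal charge. Next to C5 stands C1, a ring methylene, and H1 is one of its two hydrogens. Reading across the arrow, H1-C1 breaks, C5-N7 breaks, H1-O6 forms and C1-C5 rises to a double bond. As drawn, from left to right, this step is a five-centre loss of nitrous acid from a nitroalkane.

What has to be known next? How much does this change cost, and what exactly does a figure for it count? A barrier means nothing until its kind of energy, its zero, its level and its medium are named. Those choices come first: the level is ωB97M-V/def2-TZVP//B3LYP-D3(BJ)/def2-SVP in the gas phase, the energies are given in electronic energy and a barrier is counted from the minimum at the reactant end of the path, unless something else is named. On that footing the step faces a 47.2 kcal/mol barrier above the minimum at the reactant end of the path, in electronic energy at ωB97M-V/def2-TZVP//B3LYP-D3(BJ)/def2-SVP in the gas phase.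

Is a bare electronic energy the figure to quote? Each correction has to be checked on its own. The zero-point term comes up for inspection, and the step has a 41.9 kcal/mol barrier above the minimum at the reactant end of the path, in electronic energy with zero-point energy at ωB97M-V/def2-TZVP//B3LYP-D3(BJ)/def2-SVP in the gas phase. Enthalpy is next, with a 42.4 kcal/mol barrier above the minimum at the reactant end of the path, in enthalpy at ωB97M-V/def2-TZVP//B3LYP-D3(BJ)/def2-SVP in the gas phase. Then comes free energy, at a 41.1 kcal/mol barrier above the minimum at the reactant end of the path, in free energy (harmonic, 1 atm) at ωB97M-V/def2-TZVP//B3LYP-D3(BJ)/def2-SVP in the gas phase. What does the treatment of the low modes do to that figure? The calculation arrives at a 41.3 kcal/mol barrier above the minimum at the reactant end of the path, in free energy (low modes after Grimme, 1 atm) at ωB97M-V/def2-TZVP//B3LYP-D3(BJ)/def2-SVP in the gas phase. And the standard state? A standard state fixes the pressure or the concentration at which every species is counted, and for a dissolved species that reference is a concentration. The harmonic treatment then comes to a 41.1 kcal/mol barrier above the minimum at the reactant end of the path, in free energy (harmonic, 1 M) at ωB97M-V/def2-TZVP//B3LYP-D3(BJ)/def2-SVP in the gas phase. The low modes after Grimme come to a 41.3 kcal/mol barrier above the minimum at the reactant end of the path, in free energy (low modes after Grimme, 1 M) at ωB97M-V/def2-TZVP//B3LYP-D3(BJ)/def2-SVP in the gas phase.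

One doubt remains: what happens to the electronic figure when the structures stay fixed and only the method for the energy changes? On the geometries optimised at B3LYP-D3(BJ)/def2-SVP, the saddle point's and those of the minima on both sides, the barrier in electronic energy above the minimum at the reactant end of the path in the gas phase comes to 44.2 kcal/mol at B3LYP-D3(BJ)/def2-SVP, 47.1 kcal/mol at PBE0-D3(BJ)/def2-SVP, 44.8 kcal/mol at PBE0-D3(BJ)/def2-TZVP, 47.1 kcal/mol at ωB97X-D/def2-TZVP and 47.2 kcal/mol at ωB97M-V/def2-TZVP. How far does each of these stand from the level of the geometry? Set against B3LYP-D3(BJ)/def2-SVP, PBE0-D3(BJ)/def2-SVP//B3LYP-D3(BJ)/def2-SVP raises the barrier, counted from the minimum at the reactant end of the path, by 2.9 kcal/mol; both barriers are in electronic energy in the gas phase. Next, set against B3LYP-D3(BJ)/def2-SVP, PBE0-D3(BJ)/def2-TZVP//B3LYP-D3(BJ)/def2-SVP moves the barrier, counted from the minimum at the reactant end of the path, by 0.6 kcal/mol: the two values count as about the same; both barriers are in electronic energy in the gas phase. Last, set against B3LYP-D3(BJ)/def2-SVP, ωB97X-D/def2-TZVP//B3LYP-D3(BJ)/def2-SVP raises the barrier, counted from the minimum at the reactant end of the path, by 2.9 kcal/mol; both barriers are in electronic energy in the gas phase.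

Where does the step lead? The step closes with a reaction energy of 17.7 kcal/mol between the minima at the two ends of the path, in electronic energy at B3LYP-D3(BJ)/def2-SVP in the gas phase. The path ends with a reaction energy of 14.9 kcal/mol between the minima at the two ends of the path, in electronic energy at ωB97M-V/def2-TZVP//B3LYP-D3(BJ)/def2-SVP in the gas phase.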